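Student: My notes give several barriers for one saddle point, so which number is the barrier?

Tutor: Start from the ring of five atoms in which the bonds change, in the step drawn as `C=C[C:9]#[N+:4][O-:6].c1coc([CH:7]=[O:1])n1>>C=C[C:9]1=[N:4][O:6][C@@H:7](c2ncco2)[O:1]1`. C9, N4 and O6 come from the nitrile oxide, while C7 and O1 come from the carbonyl group. The new bond C9-O1 forms, and the new bond O6-C7 forms in the same step, so the ring closes. O1-C7 drops to a single bond. C9-N4 is drawn triple on the left and double on the right. The vinyl group stays on C9, and the second ring stays on C7.

The step drawn here, read from left to right, is a 1,3-dipolar cycloaddition of a nitrile oxide to a carbonyl group.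

Two questions are open now. How high does the saddle point stand above the two molecules? And how does that height read in each kind of energy?

Let us settle the convention: energies are given in electronic energy at ωB97M-V/def2-TZVP//B3LYP-D3(BJ)/def2-SVP in the gas phase, unless something else is named, and a barrier is counted from the separated molecules. On that footing, the step has a barrier of 10.4 kcal/mol in electronic energy above the separated molecules at ωB97M-V/def2-TZVP//B3LYP-D3(BJ)/def2-SVP in the gas phase. Next in line, the calculation places a barrier of 11.4 kcal/mol in electronic energy with zero-point energy above the separated molecules at ωB97M-V/def2-TZVP//B3LYP-D3(BJ)/def2-SVP in the gas phase. Turning to enthalpy, the step shows a barrier of 10.7 kcal/mol in enthalpy above the separated molecules at ωB97M-V/def2-TZVP//B3LYP-D3(BJ)/def2-SVP in the gas phase.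

Now comes the quantity that enters a rate. The free energy of activation is the free energy of the saddle point minus that of the separated molecules, each taken at a chosen standard state. Here the step has a barrier of 23.9 kcal/mol in free energy (harmonic, 1 atm) above the separated molecules at ωB97M-V/def2-TZVP//B3LYP-D3(BJ)/def2-SVP in the gas phase.

Two choices remain, and each carries its own number. The treatment of the low modes is one, and the saddle point then stands at a barrier of 24.6 kcal/mol in free energy (low modes after Grimme, 1 atm) above the separated molecules at ωB97M-V/def2-TZVP//B3LYP-D3(BJ)/def2-SVP in the gas phase. The standard state is the other, and the step then has a barrier of 22.0 kcal/mol in free energy (harmonic, 1 M) above the separated molecules at ωB97M-V/def2-TZVP//B3LYP-D3(BJ)/def2-SVP in the gas phase. With both choices made, the calculation arrives at a barrier of 22.7 kcal/mol in free energy (low modes after Grimme, 1 M) above the separated molecules at ωB97M-V/def2-TZVP//B3LYP-D3(BJ)/def2-SVP in the gas phase.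

Where does the step lead?

The step has a reaction energy in electronic energy between the minima at the two ends of the path at B3LYP-D3(BJ)/def2-SVP in the gas phase that comes to -21.1 kcal/mol. It also has a reaction energy in electronic energy between the minima at the two ends of the path at ωB97M-V/def2-TZVP//B3LYP-D3(BJ)/def2-SVP in the gas phase that comes to -32.4 kcal/mol.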